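How high is the barrier when this rhodium hydride carries its alkene to an alkyl? The step is drawn here: `[RhH:4]<-1(<-[CH:2](=[CH2:1]1)COC(N1[C@@H](CC)C(=Nc2ccc(cc21)Cl)S)=O)(<-[C-]#[O+])(<-[P](C)(C)c1ccccc1)<-[C-:5]#[O+]>>[Rh:4]([C@H:2]([CH3:1])COC(=O)N1[C@@H](CC)C(S)=Nc2ccc(cc21)Cl)(<-[P](C)(c1ccccc1)C)(<-[C-]#[O+])<-[C-:5]#[O+]`. What happens here is an insertion of an alkene into a rhodium-hydrogen bond that gives the branched alkyl. By the drawing, C1-H4 forms, and Rh4-H4 and Rh4-C1 break. The origin of the energies and structures is a neural network potential named OrbMol v2. At the start Rh4 holds dimethylphenylphosphine and two carbon monoxide ligands, alongside H4 and the side-on alkene C1-C2. The alkene ends a chain: C2 carries a methylene carbon, then the oxygen of a carbamate whose nitrogen lies in a ring fused to a chlorinated benzene ring, and that ring also bears an ethyl group and a thiol. At the start the alkene lies across the line from Rh4 to H4, so its turn is part of the climb.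

The forecaster had the drawing, the type of step and a note on the start, and no number. It took the metal for a centre with a full electron shell and reasoned that the alkene, lying roughly perpendicular to the metal-hydride bond, had to turn about the metal-alkene axis before C1 could reach H4. That turn, it judged, cost real energy, because it weakened back-donation from a metal whose carbonyls already competed for those electrons, and the slide of the hydride onto C1 then looked short and easy. It weighed the branched route next: the electron-withdrawing oxygen on the chain helped a little at C2, crowding against the phosphine hurt a little, and the barrier it settled on stayed moderate. Then it considered the product, an electron-poor secondary alkyl with a vacant site that nothing in the gas phase could fill, and it took the new bonds and a weak contact from a carbonyl oxygen as roughly paying for the lost alkene hold, leaving the step about level, tilted slightly uphill. For the saddle it pictured a tight arrangement of metal, hydrogen and carbon, with the metal-hydrogen distance stretched only a little and the forming carbon-hydrogen distance still long, a fairly early transfer.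

Now the calculation. OrbMol v2 was fitted to ωB97M-V/def2-TZVPD; a small network trained at this level on like steps corrected the electronic energies. One arrangement of the ligands was computed. Barriers count from the starting form, as gas-phase electronic energy. The step passes over a saddle point 15.9 kcal/mol above the start. The barrier comes from one starting conformer. The forecast of 12.0 kcal/mol for the barrier turned out 3.9 kcal/mol too low. The end lies 6.6 kcal/mol below the start, leaving a return barrier of 22.5 kcal/mol. On the end minus the start the forecaster gave 2.0 kcal/mol, which is 8.6 kcal/mol too high.

The geometry of the transfer comes next. C1-H4 is 1.61 Å in the transition structure and 1.09 Å at the end. Rh4-H4 runs from 1.57 Å at the start to 1.62 Å at the transition state. At the saddle point Rh4-C1 is 2.24 Å, and Rh4-C2 is 2.14 Å at the saddle. At the saddle point the angle Rh4-H4-C1 comes to 88°, and at the transition state the angle C2-Rh4-H4 comes to 78°. C2-C1 passes from 1.39 Å at the start to 1.43 Å at the saddle point and to 1.53 Å at the end. For C1-H4 in the transition state the forecast was 1.70 Å, 0.09 Å too long. For Rh4-H4 at the transition state the guess stood at 1.66 Å, 0.04 Å too long. The energies carry a condition as well: zero-point energy is not part of the electronic energies, and a hydrogen moves in this step. The remaining steps of the cycle were not computed.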